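What sits at the reacting atoms in `[CH:1]#[N+:5][S-:7].CC[C:3](C1CC1)=[O:2]>>CC[C@:3]1(C2CC2)[S:7][N:5]=[CH:1][O:2]1`? In the ketone `CC[C:3](=[O:2])C1CC1`, the carbonyl carbon C3 carries an ethyl group and a cyclopropyl ring, and O2 is its double-bonded oxygen. In `[CH:1]#[N+:5][S-:7]`, C1 carries one hydrogen and is triple-bonded to N5, which has a formal positive charge; S7, bonded to N5, has a formal negative charge.

The step drawn here, read from left to right, is a 1,3-dipolar cycloaddition of a nitrile sulfide to a carbonyl group.

Which bonds change, and between which atoms? Two bonds form: C1-O2 joins the carbon end of `[CH:1]#[N+:5][S-:7]` to the carbonyl oxygen, and S7-C3 joins its sulfur end to the carbonyl carbon. C1-N5 drops to a double bond, and O2-C3 drops to a single bond.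

What is new in `CC[C@@:3]1(C2CC2)[O:2][CH:1]=[N:5][S:7]1`? It has a five-membered ring of C3, S7, N5, C1 and O2, and both formal charges are gone. C3 now bears four different substituents and is a stereocentre: the ethyl group, the cyclopropyl ring, O2 and S7. C1 now bears O2 beside its hydrogen.

The geometries come from B3LYP-D3(BJ)/def2-SVP; the barriers, electronic energies in the gas phase, count from the separated molecules. 6.9 kcal/mol at B3LYP-D3(BJ)/def2-SVP, 9.9 kcal/mol at ωB97M-V/def2-TZVP: this step's barrier moves by +3.0 kcal/mol between the two. The 49 steps of its class computed alike show +2.9 kcal/mol in the median for that change, eight of ten between +2.0 kcal/mol and +4.1 kcal/mol: this step lies inside that span. Take the barrier at B3LYP-D3(BJ)/def2-SVP of a next step computed alike and add the median of its class; the barrier at ωB97M-V/def2-TZVP should lie within 1.2 kcal/mol of that: in the class itself that held for eight of ten or more of the steps. Two distances for this step: 3.0 kcal/mol between its barriers at B3LYP-D3(BJ)/def2-SVP and at ωB97M-V/def2-TZVP as they stand, 0.1 kcal/mol once the median is added (9.8 kcal/mol): the latter is within the allowance. This step is itself among the 49 steps counted.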